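`CC(=O)[C:8]#[N+:9][N-:6]C.C[C:7](c1ncco1)=[O:5]`

The ring of atoms in which the bonds change has five members at the saddle point, C8, N9, N6, C7 and O5, in this reaction as drawn: `CC(=O)[C:8]#[N+:9][N-:6]C.C[C:7](c1ncco1)=[O:5]>>CC(=O)[C:8]1=[N:9][N:6](C)[C@:7](C)(c2ncco2)[O:5]1`.

Start on the left. The first molecule, `C[N-:6][N+:9]#[C:8]C(C)=O`, is an open chain with three reacting-side atoms in a row: C8, N9 and N6. C8 is joined to N9 by a triple bond and carries an acetyl group, attached through the acetyl carbonyl carbon. N9 carries a formal plus charge and is singly bonded to N6. N6 carries a formal minus charge and a methyl group.

The second molecule, `C[C:7](=[O:5])c1ncco1`, is a ketone. C7 is its carbonyl carbon, double-bonded to O5. C7 has two further groups: a methyl group and an oxazole ring, attached through the ring carbon that stands between the ring nitrogen and the ring oxygen.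

The right side is a single molecule, `CC(=O)C1=NN(C)[C@](C)(c2ncco2)O1`.

As drawn, from left to right, this step is a 1,3-dipolar cycloaddition of a nitrile imine to a carbonyl group.

Now the account, atom by atom. Two bonds form. C8-O5 is a new bond between the acetyl-bearing carbon of the chain and the carbonyl oxygen of the ketone. N6-C7 is a new bond between the methyl-bearing nitrogen and the carbonyl carbon. O5-C7 drops to a single bond. C8-N9, triple on the left, is drawn double on the right. N6-N9 is drawn single on both sides. The formal charges on N9 and N6 are gone from the right side, and every atom of the two molecules is still there in the product.

Next, what each reacting atom carries in the product. C8 holds O5, N9 and the acetyl group, so a carbonyl group stands right next to C8. N6 holds N9, C7 and its methyl group. C7 now has four single bonds, to O5, N6, the methyl group and the oxazole carbon, and the product is drawn with a defined configuration at C7. The oxazole nitrogen and oxygen each stand two bonds away from C7.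

A bond's progress is the share made of its change in Wiberg bond order from end to end of the path; the energies, electronic, in the gas phase, at B3LYP-D3(BJ)/def2-SVP, count from the complex of the two partners. The step has a barrier of 14.3 kcal/mol and a reaction energy of -31.5 kcal/mol. The saddle point in numbers: C8-O5 2.07 Å (bond order 0.25) and N6-C7 2.18 Å (bond order 0.26). 26%: so far, on the mean, the two forming bonds have come at the saddle point; over 54 steps of the class, computed alike, the median is 26%, and the middle eight tenths run from 25% to 29%: this step lies at that median. Halved at the median of their reaction energies, -42.9 kcal/mol, these steps show a median of 26% at the saddle points of the more downhill half and of 27% in the other half: within a point of each other: in this class the two halves do not part; this step is of the less downhill half. Beside two other classes computed alike, from the most downhill on, each with its median reaction energy and the median of how far the bonds have come at its saddle points: this step's class, 54 steps: -42.9 kcal/mol, 26%; a rearrangement of an isocyanide to a nitrile, 195 steps: -19.3 kcal/mol, 61%; a loss of dihydrogen from a cyclohexa-1,4-diene to an arene, 83 steps: -2.6 kcal/mol, 48%. In this step's class the bonds have come within 3 points of the class's median in eight of ten or more of the steps: so much to allow for on a next step of the class. For steps of this kind the more reliable ωB97M-V/def2-TZVP puts the reaction energy about 8 kcal/mol lower than B3LYP-D3(BJ)/def2-SVP does, which would make it about -40 kcal/mol for this step. At ωB97M-V/def2-TZVP the median reaction energy for this step's class would be about -51 kcal/mol in place of -42.9 kcal/mol.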